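What does this ring have to do to give up carbon dioxide, `O=[C:1]1[CH2:7][C:5](c2cc(F)cc(F)c2)=[C:6](C(F)(F)F)[CH2:2][O:8]1>>O=[C:1]=[O:8].Fc1cc(F)cc([C:5](=[CH2:7])[C:6](C(F)(F)F)=[CH2:2])c1`, and how far along its path does the saddle point lie?

Two bonds have to break: C7-C1 and C2-O8. Nothing new is joined, and every remaining change is a change of order along a bond already present. The step drawn here, read from left to right, is a retro-hetero-Diels-Alder loss of carbon dioxide from a 3,6-dihydro-2-pyranone to a diene.

Let us walk round the reactant, `O=[C:1]1[CH2:7][C:5](c2cc(F)cc(F)c2)=[C:6](C(F)(F)F)[CH2:2][O:8]1`. It is a six-membered ring of five carbons and one oxygen. C1 is the carbonyl carbon: it carries an oxygen outside the ring by a double bond, and inside the ring it is joined to O8 on one side and to C7 on the other. C7 is a methylene group, and it links C1 to C5. C5 and C6 share the carbon-carbon double bond of the ring. C6 is joined to C2, a second methylene group, and C2 is bonded to O8, which completes the circuit.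

Now the groups at these atoms. C5 bears a phenyl ring with two fluorine atoms, both meta to the point of attachment. C6 bears a trifluoromethyl group. C5 and C6 therefore carry one substituent each and no hydrogen, while C7 and C2 carry two hydrogens each and nothing else outside the ring. The two methylene carbons flank the alkene unit, C7 on C5 and C2 on C6.

Breaking C7-C1 and C2-O8 divides the ring into two fragments. One fragment holds C1, O8 and the carbonyl oxygen. In it O8-C1 rises to a double bond, and this fragment leaves as carbon dioxide, `O=C=O`. The other fragment holds the four carbons C7, C5, C6 and C2. In it C7-C5 rises to a double bond, C6-C2 rises to a double bond, and C5-C6 drops to a single bond. The result is the diene `[CH2:7]=[C:5]([C:6](=[CH2:2])C(F)(F)F)c1cc(F)cc(F)c1`, with methylene ends at C7 and C2. The fluorinated phenyl ring stays on C5 and the trifluoromethyl group stays on C6, so both groups now sit on the inner carbons of the diene. Every atom of the ring in the reactant carries a bond that changes, and the bonds within the two groups stay as drawn.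

That leaves the question of where the saddle point lies on the path between these structures, and for that we turn to the calculation.

How far a bond has come means the share that it has made of its change in Wiberg bond order between the path's two ends; energies are electronic, at B3LYP-D3(BJ)/def2-SVP, in the gas phase, counted from the minimum at the reactant end of the path. 37.9 kcal/mol up to the saddle point, -3.1 kcal/mol from end to end of the path. At the saddle point C7-C1 measures 1.77 Å (bond order 0.61) and C2-O8 measures 2.18 Å (bond order 0.28). On the mean the two breaking bonds have come 54% of their way at the saddle point; the 409 steps of its class computed alike show a median of 53%, eight of ten between 50% and 56%: this step lies inside that span. Halved at the median of their reaction energies, -0.4 kcal/mol, these steps show a median of 53% at the saddle points of the half with the lower reaction energies and of 54% in the other half: within a point of each other: in this class the two halves do not part; this step is of the half with the lower reaction energies. Beside two other classes computed alike, from the most downhill on, each with its median reaction energy and the median of how far the bonds have come at its saddle points: 78 steps of the kind a Diels-Alder reaction with an alkyne as the dienophile: -54.9 kcal/mol, 29%; 434 steps of the kind a 1,3-dipolar cycloaddition of an azide to an alkene: -21.0 kcal/mol, 35%; this step's own class, 409 steps: -0.4 kcal/mol, 53%. Of every 100 steps of this step's class 0 have the bond in C7-C1's place further along at the saddle point, 100 the one in C2-O8's place, and in 0 the two are level or no call can be made; in this step C2-O8 is the further along. On a next step of this step's class allow for 3 points to either side of the class's median: eight of ten or more of its steps lie within that.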